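At the reactant end of the path every bond is still as drawn on the left of this reaction: `CC[S@@:3](=O)c1ccccc1F.C[C:8](=[O:1])[O:9][OH:4]>>CC[S@@:3](=O)(c1ccccc1F)=[O:4].C[C:8]([OH:1])=[O:9]`.

The step drawn here, read from left to right, is an oxidation of a sulfoxide to a sulfone by a peracid.

What stands at that end? One molecule is the sulfoxide `CC[S@@:3](=O)c1ccccc1F`. Its sulfur, S3, carries three groups as drawn: an ethyl group, an oxygen, and a benzene ring with a fluorine on the ring carbon next to the one bonded to S3. S3 is drawn with a defined configuration. The other molecule is the peracid `C[C:8](=[O:1])[O:9][OH:4]`. Its C8 bears a methyl group, a double bond to O1 and a single bond to O9; O9 is joined to O4, and O4 bears H4.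

Which bonds must change on the way to the right-hand side? Two bonds form: S3-O4, which gives the sulfur its second oxygen, and H4-O1, which puts the hydrogen on the oxygen double-bonded to C8 in the peracid. Two bonds break: O4-H4 and O4-O9.

What becomes of C8? It keeps its methyl group and both of its oxygens. C8-O1 drops to a single bond, and O9-C8 rises to a double bond. The two oxygens thus trade roles: O1 ends as the hydroxyl oxygen of the carboxylic acid `C[C:8](=[O:9])[OH:1]`, and O9 as its carbonyl oxygen.

What does S3 end with? In the sulfone `CC[S:3](=O)(=[O:4])c1ccccc1F`, O4 has left the peracid and is doubly bonded to S3, so S3 now bears two oxygens. The ethyl group and the fluorinated ring stay on S3, and the bonds to them are untouched.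

Which atoms pass from one molecule to the other? Only O4 does: O4 goes from O9 to S3, while H4 goes from O4 to O1 within the peracid. O4 stands in three of the four bonds that form or break, and H4 stands in two of them.

How far have these four bonds come at the saddle point?

Counted from the complex of the two partners, the energies are electronic, at B3LYP-D3(BJ)/def2-SVP in the gas phase; how far a bond has come is measured by the share made of its change in Wiberg bond order from end to end of the path. This step's barrier is 11.9 kcal/mol and its reaction energy -62.6 kcal/mol. At the saddle point S3-O4 measures 2.16 Å (bond order 0.32), H4-O1 measures 1.72 Å (bond order 0.12), O4-H4 measures 1.00 Å (bond order 0.74) and O4-O9 measures 1.78 Å (bond order 0.53).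

On the mean the four forming and breaking bonds have come 21% of their way at the saddle point; the 47 steps of its class computed alike show a median of 24%, eight of ten between 21% and 26%: this step lies at the lower edge of that span, within a point of its end. Of these steps the half with a reaction energy of -64.1 kcal/mol or under has its saddle points at a median of 23%, the other half at 25%: 2 points apart, the more downhill half the less far along, but step by step the tie is weak (a correlation of +0.46 between reaction energy and progress; under +0.50): in this class the two halves do not part clearly; this step is of the less downhill half. Over 167 classes computed alike the classes' saddle points lie at a median of 26% in the most downhill third of the classes, by their median reaction energies (-107.9 kcal/mol to -35.0 kcal/mol), of 39% in the middle third and of 51% in the third at the uphill end (-7.8 kcal/mol to +38.4 kcal/mol); this step's class, at -64.1 kcal/mol, stands in the first third; for related steps textbooks know this direction, the more downhill the earlier the saddle point, as the Hammond postulate. Eight of ten or more of the steps of this step's class keep within 3 points of its median; allow for as much on a next step of the class. The def2-SVP basis is too small for the bonds of oxidised sulfur. On the same geometries the more reliable ωB97M-V/def2-TZVP gives this step a reaction energy of -76.9 kcal/mol. At ωB97M-V/def2-TZVP the median reaction energy for this step's class would be about -78 kcal/mol in place of -64.1 kcal/mol.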